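`CC(C)(C)[C:5]#[N+:8][N-:1]C.C[CH:3]=[CH2:4]`

Five atoms, C5, N8, N1, C3 and C4, make up the ring in which the bonds change in `CC(C)(C)[C:5]#[N+:8][N-:1]C.C[CH:3]=[CH2:4]>>CC(C)(C)[C:5]1=[N:8][N:1](C)[C@@H:3](C)[CH2:4]1`. The step drawn here, read from left to right, is a 1,3-dipolar cycloaddition of a nitrile imine to an alkene. On the left stands `C[N-:1][N+:8]#[C:5]C(C)(C)C`: C5 carries the tert-butyl group, N8 bears the formal positive charge, and N1 bears the formal negative charge and a methyl group. Its partner is `[CH2:4]=[CH:3]C`, in which C3 carries a methyl group and C4 is the methylene end. The chain C5, N8, N1 supplies three members of the ring, and C3 and C4 supply the other two.

The drawing calls for two new bonds, C5-C4 and N1-C3, which close the five-membered ring of `C[C@H:3]1[CH2:4][C:5](C(C)(C)C)=[N:8][N:1]1C`. In that ring C4-C3 drops to a single bond. C5-N8 is drawn triple on the left and double on the right, and N1-N8 is drawn single on both sides. C5 keeps its tert-butyl group, N1 keeps its methyl group, and C3 keeps the methyl group of the alkene. The product holds every atom of both partners. The drawing leaves three matters open: where the transition state lies on the path, how high it stands, and how far the forming bonds have come there.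

For the discussion of the path, energies are given in electronic energy at B3LYP-D3(BJ)/def2-SVP in the gas phase and a barrier is counted from the complex of the two partners, unless something else is named. In the same way, the charges are IAO charges and the bond orders are of Wiberg's kind, in the IAO basis. Along the path the bonds change in one stage.

On the reactant side of the path, the atoms to watch are the pair C5 and C4 and the pair N1 and C3. 25% into the stretch of the path in which the bonds change, the electronic energy at B3LYP-D3(BJ)/def2-SVP in the gas phase stands at 7.1 kcal/mol above the complex of the two partners; C5-C4 is 2.49 Å long (bond order 0.14), N1-C3 is 2.55 Å long (0.13).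

Where does the transition state lie? The transition state lies at 36% of the stretch of the path in which the bonds change.

How high does it stand? The calculation gives a barrier that comes to 7.8 kcal/mol above the complex of the two partners, in electronic energy at B3LYP-D3(BJ)/def2-SVP in the gas phase. Beside it stands a barrier that comes to 10.0 kcal/mol above the complex of the two partners, in electronic energy at ωB97M-V/def2-TZVP//B3LYP-D3(BJ)/def2-SVP in the gas phase.

How far have the two forming bonds come at this saddle point? Early or late is judged here by the bond orders: on average the two forming bonds have come 23% of their way at the transition state (early under 40%, late over 60%), which makes it early; the place on the way, in per cent of the stretch, is a second measure.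

Then the bonds to look at are C5-C4 and N1-C3. 76% into the stretch of the path in which the bonds change, the electronic energy at B3LYP-D3(BJ)/def2-SVP in the gas phase stands at 17.6 kcal/mol below the complex of the two partners; C5-C4 is 1.79 Å long (bond order 0.84), N1-C3 is 1.98 Å long (0.69). At 76% of that stretch the path is not yet at its end: the energy there lies 43.0 kcal/mol above the minimum at the product end of the path. The step as a whole shows a reaction energy of -60.6 kcal/mol between the minima at the two ends of the path, in electronic energy at B3LYP-D3(BJ)/def2-SVP in the gas phase.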